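How high is the barrier in this step between the substrate and the methyl radical? Drawn out, the step reads `N1(c2[cH:8][cH:6]c3ccccc3c2)C(=O)C(SCCO)=C(SCCO)C1=O.[CH3:1]>>C1(=O)C(SCCO)=C(C(=O)N1C1[C@@H:8]([CH3:1])[CH:6]c2ccccc2C=1)SCCO`.

The change drawn is an attack of a small carbon radical on a ring carbon of a six-membered aromatic ring.

Which bonds change? One bond forms, C8-C1, between the methyl carbon and a ring carbon. No bond breaks. C8-C6 turns into a single bond. In the product, C8 bears its hydrogen and the methyl group, and C6 carries the unpaired electron.

What surrounds the reacting atoms? The substrate has two fused six-membered rings. C8 stands next to the ring carbon that bears the nitrogen, and C6 stands next to a ring-fusion carbon. That nitrogen belongs to a five-membered ring with two carbonyl groups and two sulfur arms, each arm ending in a hydroxyl group.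

How far apart are the two carbons of the new bond at the transition state? The computed structure shows C8-C1 of length 2.19 Å at the saddle, set beside a C8-C1 distance of 1.54 Å at the path's end.

And what of the ring bond next to it? The three pictures show C8-C6 of length 1.36 Å at the reactant end, a C8-C6 distance of 1.39 Å at the saddle point and a C8-C6 distance of 1.49 Å in the path's last minimum.

Now the energy of the step. For what comes next, counting starts at the isolated molecules, in gas-phase electronic energy. The source of both energies and geometries is a neural network potential, OrbMol v2.

The addition of the methyl radical to C8 has a barrier of 7.1 kcal/mol. The barrier comes from a single starting conformer.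

Where does the step finish, with the new bond made and the unpaired electron on C6? The computation finds a -20.7 kcal/mol reaction energy, between the isolated, relaxed molecules of the two sides. The potential stands in for ωB97M-V/def2-TZVPD. The energy of the separated reactants was raised by four tenths of a kcal/mol, to match DFT on similar steps.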